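`[BH3-:5][NH3+:3].Fc1c(F)c(F)c([C:2](C2CC2)=[O:8])c(F)c1F>>[BH2:5][NH2:3].Fc1c(F)c(F)c([C@H:2](C2CC2)[OH:8])c(F)c1F`

`[BH3-:5][NH3+:3].Fc1ccc([C:2](C2CC2)=[O:8])cc1>>[BH2:5][NH2:3].Fc1ccc([C@H:2](C2CC2)[OH:8])cc1`

One class holds both reactions shown: taken from left to right as drawn, either one is a transfer of two hydrogens from an amine borane to a carbonyl group.

Both reactions start from the same amine borane, and in both its partner is a ketone whose carbonyl carbon C2 carries a cyclopropyl ring. On the left-hand side, H3 sits on N3, H5 sits on B5, and O8 is double-bonded to C2; B5 and N3 carry formal charges as drawn, minus on boron and plus on nitrogen. On the right-hand side stand two neutral molecules: one made of B5 and N3, each with two hydrogens, and an alcohol. In both reactions the right-hand side has the new bonds H3-O8 and H5-C2, while H3-N3 and B5-H5 are gone. C2-O8 drops to a single bond.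

The one group that changes is the fluorinated benzene ring on C2. In the pentafluorophenyl member this ring carries five fluorine atoms, one on every ring carbon except the carbon bonded to C2. In the 4-fluorophenyl member it carries one fluorine atom, on the ring carbon opposite that attachment point, with hydrogens on the other four free positions. On both sides of each reaction the ring is bonded directly to C2, an atom whose bonds change: C2 is the ketone carbon on the left and the alcohol carbon on the right. The fluorine atoms themselves sit further off, on the ring.

Reactants and products keep the structures optimised at B3LYP-D3(BJ)/def2-SVP, at whichever level their energy is computed; what is compared throughout is the electronic reaction energy in the gas phase; a difference of 1.0 kcal/mol or less is too close to call; above that, the lower reaction energy is the more negative or less positive one; a reaction energy is, for both members, the difference between the separate, relaxed molecules of the two sides, left-hand side subtracted from right-hand side.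

The reaction energies at B3LYP-D3(BJ)/def2-SVP are -18.5 kcal/mol (the pentafluorophenyl member) and -12.7 kcal/mol (the 4-fluorophenyl member); the pentafluorophenyl member's reaction energy is the lower of the two, by 5.8 kcal/mol.

For the reaction energy at B3LYP-D3(BJ)/def2-TZVP the calculation returns -19.3 kcal/mol for the pentafluorophenyl member and -13.3 kcal/mol for the 4-fluorophenyl member; the difference comes to 6.0 kcal/mol, and the lower value belongs to the pentafluorophenyl member.

On paper, the 4-fluorophenyl member's reaction forwards and the pentafluorophenyl member's backwards add up to an exchange, whose energy is the 4-fluorophenyl member's reaction energy less the pentafluorophenyl member's.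

The pentafluorophenyl member's reaction energy shifts by -0.8 kcal/mol between B3LYP-D3(BJ)/def2-SVP and B3LYP-D3(BJ)/def2-TZVP; the 4-fluorophenyl member's shifts by -0.6 kcal/mol: the difference goes from +5.8 kcal/mol to +6.0 kcal/mol, a change of 0.2 kcal/mol.

For this class the count runs over 271 pairs, which draw on 249 reactions: a reaction energy shifts by 0.5 kcal/mol in the median, a difference by 0.4 kcal/mol (sizes only); eight in ten differences change by 1.0 kcal/mol at most; ranking is possible at B3LYP-D3(BJ)/def2-SVP for 198 pairs: at B3LYP-D3(BJ)/def2-TZVP the ranking comes out the same in 187, opposite in none, too close to call in 11; this pair was itself counted.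

In the case of one more pair from this class, take the difference as it stands at B3LYP-D3(BJ)/def2-SVP and use that value at B3LYP-D3(BJ)/def2-TZVP: eight pairs out of ten stay within 1.0 kcal/mol; the lower member stays the lower in 187 of 198 pairs that can be ranked; for a single reaction energy the median shift is 0.5 kcal/mol, above the difference's 0.4 kcal/mol yet under two times that; agreement between the two settings is counted; the accuracy of either level is a separate matter.

Held against that rule, this pair's difference changes by 0.2 kcal/mol, within the rule's 1.0 kcal/mol; the ranking is the same both times: the pentafluorophenyl member lies lower at B3LYP-D3(BJ)/def2-SVP and at B3LYP-D3(BJ)/def2-TZVP.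

How often such an estimate holds was counted on some computed cases of the class; for further cases it may hold less often.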